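What could the forecaster see, and what was hidden? It had the drawn structures, the list of bonds that change, the level and the medium; every number of the calculation was kept from it. The reactant is `C#C[C:6](=C)[C:5](=[O:1])[N:8](C)C`, and the products are `[O+:1]#[C-:5]` and `C#C[C:6](=C)[N:8](C)C`. In the reactant C5 carries O1, N8 and C6. In the products N8 is bonded to C6, and C5 keeps O1 alone. So N8-C6 forms, C5-C6 breaks and N8-C5 breaks, and the three reacting atoms make a ring of three at the saddle point.

What did the forecaster make of this? The forecaster pictured N8 bridging C5 and C6 at once, with nothing external to assist. It reasoned that the stabilisation of the amide would be given up as N8 turns toward C6. The forecaster argued that the lone pair on nitrogen could help the migration, but that two bonds at C5 would have to be broken at once all the same. From this it expected a costly step. For the geometry, the forecaster thought that C5-C6 should be the more stretched of the two breaking bonds, while N8-C5 should be lengthened but partly bonded. The forecaster judged that the bridging would be symmetric in character, and it concluded that the transition state should be central.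

What has to be known before any of this can be weighed? The geometry comes to mind at once: where do the three atoms of the ring stand at the saddle point? The calculation gives lengths of 1.76 Å for N8-C6 and 1.84 Å for C5-C6 and 1.58 Å for N8-C5 at the transition state.

Distances say little about bonding until a measure is agreed. Here by bond order is meant the Wiberg bond order in the IAO basis, by charge the IAO charge, at B3LYP-D3(BJ)/def2-SVP on the data set's geometries. On that measure the calculation gives N8-C6 with a bond order of 0.59 at the transition state, and for the two breaking bonds the bond order of N8-C5 at the transition state, 0.82, is larger than that of C5-C6, 0.52. The bridging is thus less symmetric than forecast, with N8-C5 shorter and higher in bond order than N8-C6. How much of its change has each made? On the forming bond: N8-C6 has made 53% of its change in bond order at the transition state. On the breaking bonds: C5-C6 has made 43% of its change in bond order, and N8-C5 has made 30% of its change in bond order. Over all of them, on average the three forming and breaking bonds stand at 42% of their change in bond order. The calculation also gives a synchronicity of 0.86 at the transition state. And what of the carbonyl bond, drawn double in the reactant and triple in the product? The calculation gives C5-O1 with a bond order of 1.93 at the transition state.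

Now the energies, and with them the question of what they mean and whose they are. In what follows, energies are given in electronic energy at B3LYP-D3/TZVP in the gas phase, unless something else is named, and a barrier is counted from the reactant as the data set optimised it on its own. The saddle point and the energies, at B3LYP-D3/TZVP, come from the RGD1 data set, which assigned the saddle point to this reaction with a trained classifier and reports no path followed from it at a DFT level; ours, on the data set's geometries, are the bond orders and charges, at B3LYP-D3(BJ)/def2-SVP. How high is the climb? The calculation gives a barrier in electronic energy at B3LYP-D3/TZVP in the gas phase (above the reactant as the data set optimised it on its own) that comes to 94.5 kcal/mol. How do the two sides compare? The calculation gives a reaction energy in electronic energy at B3LYP-D3/TZVP in the gas phase (between the molecules of the two sides, each as the data set optimised it on its own) that comes to 20.6 kcal/mol. For the way back it gives a 73.9 kcal/mol reverse barrier in electronic energy at B3LYP-D3/TZVP in the gas phase (above the separate products, each as the data set optimised it on its own).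

What remains is to take the items one by one. On the carbon-carbon bond: the blind forecast of 2.05 Å for C5-C6 at the transition state is 0.21 Å longer than the calculated value. On the amide bond: the forecast of 1.78 Å for N8-C5 is 0.20 Å longer than the calculated value. On the look of the saddle point: the blind forecast that the transition state would be central holds: the transition state is central. On the barrier: the blind forecast of 65.0 kcal/mol for the barrier in electronic energy at B3LYP-D3/TZVP in the gas phase (above the reactant as the data set optimised it on its own) lies 29.5 kcal/mol under the calculated value.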